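Study notes: nitrous oxide plus the fluorinated aryl alkyne. Start with what the drawing gives: `[N-:9]=[N+:8]=[O:7].Fc1cccc([C:5]#[CH:4])c1>>Fc1cccc(-[c:5]2[n:9][n:8][o:7][cH:4]2)c1`. On the alkyne side, C5 carries the aryl ring, with its fluorine meta to the alkyne, and C4 carries one hydrogen. The two alkyne carbons are therefore different: one bears a ring, the other bears only hydrogen. On the other partner the chain runs N9, N8, O7. N9 is the terminal nitrogen with the formal minus charge, N8 is the central nitrogen with the formal plus charge, and O7 is the oxygen at the other end.

As drawn, from left to right, this step is a 1,3-dipolar cycloaddition of nitrous oxide to an alkyne.

Two bonds form, O7-C4 and N9-C5. The oxygen goes onto the carbon with the hydrogen, and the terminal nitrogen goes onto the carbon with the aryl ring. The new ring in the product has five atoms as drawn. Its members are C4, C5, N9, N8 and O7. Nothing breaks as drawn: no atom leaves, and both partners end up in one molecule. C4-C5 is drawn triple on the left and sits in the new ring on the right. The fluorinated ring stays on C5.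

Conventions next. By bond order is meant the Wiberg bond order in the IAO basis. Unless something else is named, an energy here is an electronic energy at B3LYP-D3(BJ)/def2-SVP in the gas phase and a barrier is counted from the complex of the two partners.

Now the path, from the reactant end on. The path runs in one stage. The atoms to watch are O7 and C4, and N9 and C5. The point at 5% of the stretch of the path in which the bonds change has an electronic energy at B3LYP-D3(BJ)/def2-SVP in the gas phase of 19.9 kcal/mol above the complex of the two partners, with 2.37 Å for O7-C4 (bond order 0.08), 2.40 Å for N9-C5 (0.08).

How high is the climb? The calculation gives a barrier that comes to 28.4 kcal/mol in electronic energy above the complex of the two partners at B3LYP-D3(BJ)/def2-SVP in the gas phase. Beside that stands a barrier that comes to 32.4 kcal/mol in electronic energy above the complex of the two partners at ωB97M-V/def2-TZVP//B3LYP-D3(BJ)/def2-SVP in the gas phase.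

Where does the transition state lie? 33% of the stretch of the path in which the bonds change lies before the transition state.

How far have the two forming bonds come at the transition state? The two forming bonds have made 27% of their change in bond order at the transition state, on average: by that measure (under 40% early, over 60% late) it is early; where it lies on the way, in per cent of the stretch, is another measure.

Back to O7-C4 and N9-C5 at the saddle point: the point at 33% of the stretch of the path in which the bonds change has an electronic energy at B3LYP-D3(BJ)/def2-SVP in the gas phase of 28.4 kcal/mol above the complex of the two partners, with 2.10 Å for O7-C4 (bond order 0.30), 2.08 Å for N9-C5 (0.35).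

From the point at 33% of that stretch the energy has 69.1 kcal/mol yet to fall to the minimum at the product end of the path. For the whole step the calculation finds a reaction energy of -40.7 kcal/mol in electronic energy between the minima at the two ends of the path at B3LYP-D3(BJ)/def2-SVP in the gas phase.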